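As drawn, `C[C:2]1=[CH:6][C:5](C)(C)[S:7][CH:8]=[CH:9]1>>C/[C:2]([CH:6]=[C:5](C)C)=[CH:9]/[CH:8]=[S:7]` places two methyl groups on C5, the saturated ring carbon bonded to S7, and a third methyl group on C2, while C6, C8 and C9 each bear one hydrogen. The six-membered ring of the reactant runs through C2, C6, C5, S7, C8 and C9, with double bonds between C2 and C6 and between C8 and C9. The step drawn here, read from left to right, is a six-electron ring opening of a 2H-thiopyran, in which the bond from sulfur to the saturated ring carbon breaks, to an open-chain thiocarbonyl compound with a cis middle double bond. S7-C5 breaks. S7-C8 rises to a double bond, C5-C6 rises to a double bond, and C2-C9 rises to a double bond. C6-C2 drops to a single bond, and C9-C8 drops to a single bond. The open chain has S7 at one end, bonded to C8 alone, and C5 at the other, bearing its two methyl groups on the new double bond to C6; C2, with its methyl group, stands in the middle double bond. Measured from the reactant at its lowest located minimum, the two barriers share one level, B3LYP-D3(BJ)/def2-SVP in the gas phase, which also gave geometries and harmonic frequencies; in this class one molecule passes through the saddle point. Vibrations keep half a quantum each even at absolute zero: the zero-point energy; its change on the way to the saddle point goes into the barrier. -1.5 kcal/mol: that is the correction of this step, whose barrier is 22.6 kcal/mol in electronic energy and 21.1 kcal/mol with zero-point energy. 53 of this class's steps give a median correction of -1.4 kcal/mol; their middle four fifths span -1.5 kcal/mol to -1.2 kcal/mol; the step told here lies at the lower end of that range. For a further step of the class: its electronic barrier less 1.4 kcal/mol, margin 0.2 kcal/mol: enough in at least four of five counted steps. On this step the rule predicts 21.2 kcal/mol, the calculation finds 21.1 kcal/mol, 0.1 kcal/mol away, inside the margin. B3LYP-D3(BJ)/def2-SVP puts this step's electronic barrier too low: on the same geometries ωB97M-V/def2-TZVP gives 30.6 kcal/mol.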